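`COC(=O)[c:5]1[n:11][n:2][cH:6][n:3][n:8]1.C[C:4]#[CH:10]`

Bonds to make: C5-C10 and C6-C4, with the labels as in `COC(=O)[c:5]1[n:11][n:2][cH:6][n:3][n:8]1.C[C:4]#[CH:10]>>COC(=O)[C@@:5]12[N:11]=[N:2][C@@H:6]([N:3]=[N:8]1)[C:4](C)=[CH:10]2`. As drawn, from left to right, this step is a Diels-Alder reaction of an azine with an alkyne. No bond breaks outright as drawn. The azine is `COC(=O)[c:5]1[n:11][n:2][cH:6][n:3][n:8]1`, a six-membered ring of four nitrogens and two carbons. Its ring atoms run C5, N11, N2, C6, N3, N8. C5 carries the methyl ester group and C6 carries a hydrogen. The alkyne is propyne, `[CH:10]#[C:4]C`: C4 carries the methyl group and C10 carries a hydrogen. The product is one molecule, `COC(=O)[C@:5]12[CH:10]=[C:4](C)[C@H:6]([N:3]=[N:8]1)[N:2]=[N:11]2`, a bicycle with C5 and C6 as its bridgeheads, both drawn as stereocentres. Three two-atom bridges link those bridgeheads: N11 and N2, N8 and N3, C10 and C4. The new C5-C10 bond joins the ring carbon with the ester group to the alkyne end with the hydrogen. The new C6-C4 bond joins the ring carbon with the hydrogen to the alkyne end with the methyl group. C10-C4, a triple bond in the alkyne, is a double bond in the product. N11-N2 rises to a double bond, and N8-N3 rises to a double bond. C5-N11, C5-N8, N2-C6 and N3-C6 each drop to a single bond. The class is one in which two molecules become one; the two reaction energies told here are taken between the separate, relaxed molecules of the two sides, as the product side's energy less the reactant side's; the level is B3LYP-D3(BJ)/def2-SVP in the gas phase, for geometries and harmonic frequencies too. The correction of this step is +3.4 kcal/mol: its reaction energy is -43.9 kcal/mol in electronic energy and -40.5 kcal/mol with zero-point energy. Joining two molecules into one turns part of their free motion into vibrations; each vibration holds zero-point energy even at absolute zero, and the product side carries more of that energy: the surplus is the correction. Whatever the class, over 30,156 computed steps in which two molecules become one, the largest with 28 non-hydrogen atoms, the correction has a median of +4.5 kcal/mol, and four in five lie between +3.4 kcal/mol and +5.6 kcal/mol; for a step whose class is not counted, that gives the rule by the count of molecules: electronic reaction energy plus 4.5 kcal/mol, margin 1.1 kcal/mol. That margin comes from the classes counted, most of them cycloadditions, and holds less often outside them. In this class by itself 182 steps are counted: a median correction of +3.5 kcal/mol, with four in five from +3.0 kcal/mol to +3.9 kcal/mol; this step lies inside that range. For a further step of the class: add 3.5 kcal/mol to its electronic reaction energy to obtain the one with zero-point energy; margin 0.5 kcal/mol, that range's farthest reach from its median, which covers at least four in five of the counted steps; what the margin covers is the correction's spread, not the error of a reaction energy. The rule by the count of molecules, worked on this step, gives -39.4 kcal/mol where the calculation has -40.5 kcal/mol: 1.1 kcal/mol apart, inside that rule's margin of 1.1 kcal/mol. Worked with the class's median, -43.9 kcal/mol plus 3.5 kcal/mol comes to -40.4 kcal/mol, which lies 0.1 kcal/mol from the computed -40.5 kcal/mol, inside the class's margin of 0.5 kcal/mol; the nearer estimate is the class's.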